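`CO[C:4](C)=[C:2]=O.c1csc([CH:5]=[O:3])c1>>CO[C@@:4]1(C)[C:2](=O)[O:3][C@@H:5]1c1cccs1`

`CO[C:4](C)=[C:2]=O.FC(F)(F)c1ccc([CH:5]=[O:3])cc1>>CO[C@:4]1(C)[C:2](=O)[O:3][C@H:5]1c1ccc(C(F)(F)F)cc1`

Taken from left to right as drawn, the one reaction is a [2+2] cycloaddition of a ketene with a carbonyl compound to a beta-lactone and so is the other.

Both reactions start from the same ketene on the left-hand side: C2 carries the ketene oxygen and is double-bonded to C4, and C4 carries a methoxy group and a methyl group. Its partner in each case is an aldehyde, with C5 double-bonded to O3 and carrying one hydrogen. On the right-hand side of each reaction stands a single molecule, a beta-lactone, whose four-membered ring runs from C4 through C2, O3 and C5 and back to C4. Two bonds are new on that side: C4-C5 joins the substituted ketene carbon to the aldehyde carbon, and C2-O3 joins the central ketene carbon to the aldehyde oxygen. C4-C2 drops to a single bond, and C5-O3 drops to a single bond.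

The one group that is changed is the one on C5, so it stands directly on an atom whose bonds change. On the left-hand side C5 is the aldehyde carbon; on the right-hand side it is the ring carbon between O3 and C4. In the 2-thienyl member the group is a thiophene ring, joined to C5 through the ring carbon next to sulfur. In the 4-(trifluoromethyl)phenyl member it is a benzene ring joined to C5, with the trifluoromethyl group on the ring carbon opposite that join, away from the atoms whose bonds change.

A difference of 1.0 kcal/mol or less is too close to call; above that, the lower reaction energy is the more negative or less positive one; structures are not part of the comparison: reactants and products are the gas-phase ones in both media; both reaction energies are defined alike: the difference between the separate, relaxed molecules of the two sides, with the left-hand side subtracted; only the medium changes; the reaction energies stay electronic and at B3LYP-D3(BJ)/def2-SVP.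

The 2-thienyl member has a reaction energy of -37.2 kcal/mol in the gas phase, the 4-(trifluoromethyl)phenyl member one of -39.7 kcal/mol, so that the 4-(trifluoromethyl)phenyl member lies 2.5 kcal/mol lower.

In a conductor-like polarizable continuum model of toluene, -36.6 kcal/mol is computed as the reaction energy of the 2-thienyl member, -39.6 kcal/mol as that of the 4-(trifluoromethyl)phenyl member; the 4-(trifluoromethyl)phenyl member's reaction energy is the lower of the two, by 3.0 kcal/mol.

The difference, the 4-(trifluoromethyl)phenyl member's reaction energy less the 2-thienyl member's, is what a formal exchange would cost or give: the 4-(trifluoromethyl)phenyl member's reaction forwards together with the 2-thienyl member's backwards.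

The 2-thienyl member's reaction energy shifts by +0.6 kcal/mol between the gas phase and the conductor-like model of toluene; the 4-(trifluoromethyl)phenyl member's shifts by +0.1 kcal/mol; the difference was -2.5 kcal/mol and becomes -3.0 kcal/mol: a change of 0.5 kcal/mol.

For this class the count runs over 461 pairs, which draw on 357 reactions: the median shift of a reaction energy is 0.2 kcal/mol in size, the median change of a difference 0.2 kcal/mol; eight in ten differences change by 0.4 kcal/mol or less; a lower member can be named in the gas phase in 393 pairs: in the conductor-like model of toluene the same member is lower in 387, the other in none, and the call is too close in 6; this pair was itself counted.

If a further pair from the class is to be judged, take the difference as it stands in the gas phase and use that value in the conductor-like model of toluene: eight pairs out of ten stay within 0.4 kcal/mol; the lower member stays the lower in 387 of 393 pairs that can be ranked; here the difference is no steadier than a single reaction energy, whose median shift is 0.2 kcal/mol against 0.2 kcal/mol; whether the continuum model is right in itself, these counts do not say.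

This pair's own difference changes by 0.5 kcal/mol between the two settings, outside the rule's 0.4 kcal/mol; the ranking is the same both times: the 4-(trifluoromethyl)phenyl member lies lower in the gas phase and in the conductor-like model of toluene.

How often such an estimate holds was counted on some computed cases of the class; for further cases it may hold less often.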